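In `[H]/N=C/[NH:2][CH2:1][NH:6][CH:8]=O>>[NH:6]=[CH2:1].[H]/N=C/[NH:2][CH:8]=O`, which bonds have to change, and how high is the barrier of this step?

Take the bonds to be made and broken: N2-C8 forms, N6-C8 and C1-N2 break, and C1-N6 rises to a double bond. Sorted by what happens to the bonds, this step stands with steps that start from one molecule, from a public data set, recomputed at one level, in which likewise a carbon-nitrogen bond forms, two carbon-nitrogen bonds break and a carbon-nitrogen single bond becomes a double bond. The class takes in which changing bonds share an atom and leaves out all else in a structure; in size the members go up to 10 non-hydrogen atoms.

Now read the reactant along its chain. At one end stands a terminal imine nitrogen bearing one hydrogen, double-bonded to a carbon that also bears one hydrogen. That carbon is joined by a single bond to N2, which bears a hydrogen of its own. N2 is bonded to the methylene carbon C1, and C1 is bonded to N6, a second nitrogen with one hydrogen. N6 carries the formyl group, whose carbon C8 bears one hydrogen and a double-bonded oxygen. C1, N2, C8 and N6 are the reacting atoms, and at the saddle point they form a ring of four atoms. The one molecule gives two products: methanimine, with two hydrogens on C1 and one on N6, and a chain in which N2 now bears the formyl group.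

Measured from the minimum at the reactant end of the path, the two barriers share one level, B3LYP-D3(BJ)/def2-SVP in the gas phase, which also gave geometries and harmonic frequencies; in this class one molecule passes through the saddle point. The zero-point energy is the vibrational energy left at absolute zero; the saddle point's share less the starting point's is added to the electronic barrier. -2.2 kcal/mol: that is the correction of this step, whose barrier is 69.4 kcal/mol in electronic energy and 67.2 kcal/mol with zero-point energy. 156 steps of the class are counted: their median correction is -2.5 kcal/mol, and four of five run from -3.6 kcal/mol to -1.6 kcal/mol; this step's correction lies inside that range. With 2.5 kcal/mol taken off, the electronic barrier met the barrier with zero-point energy within 1.1 kcal/mol in at least four of five counted steps; the same serves for a further step of the class. 69.4 kcal/mol less 2.5 kcal/mol leaves 66.9 kcal/mol; computed: 67.2 kcal/mol; the gap, 0.3 kcal/mol, lies inside the margin.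

How often such an estimate holds was counted on some computed cases of the class; for further cases it may hold less often.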